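Start at the reactant end of the path, with the molecule whole and every bond as drawn: `C[S@:7](=[O:5])[S:6][CH2:8]c1ccccc1`. S7 carries the methyl group, a double bond to O5 and a single bond to S6. S6 is joined to C8, and C8 carries the phenyl ring and H8. The whole step reads `C[S@:7](=[O:5])[S:6][CH2:8]c1ccccc1>>C[S:7][OH:5].c1ccc([CH:8]=[S:6])cc1`. As drawn, from left to right, this step is a syn elimination of a thiosulfinate over five centres, giving a thiocarbonyl compound and a sulfenic acid.

Do the bookkeeping of bonds, as with any reaction scheme. On the right stand two molecules: `C[S:7][OH:5]`, with the former H8 on O5, and `[S:6]=[CH:8]c1ccccc1`, with C8 double bonded to S6. H8 leaves C8 and ends on O5, so H8-O5 forms and H8-C8 breaks. S6-S7 breaks as well. C8-S6 rises to a double bond, and S7-O5 drops to a single bond. The methyl group stays on S7 on both sides, and the phenyl ring stays on C8. Counted from H8 through C8, S6 and S7 to O5, that is a chain of five atoms, and H8-O5 joins its two ends.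

To follow the path, two terms need fixing. By bond order is meant the Wiberg bond order in the IAO basis. What follows is electronic energy at B3LYP-D3(BJ)/def2-SVP in the gas phase wherever nothing else is named, with each barrier counted from the minimum at the reactant end of the path.

The atoms to watch on the climb are H8, C8 and O5, along with the bond S6-S7. At 25% of the stretch of the path in which the bonds change the electronic energy at B3LYP-D3(BJ)/def2-SVP in the gas phase is 8.1 kcal/mol above the minimum at the reactant end of the path, with H8-O5 at 1.68 Å (bond order 0.12), H8-C8 at 1.13 Å (0.80), S6-S7 at 2.46 Å (0.62).

How high is the top of the climb? The calculation finds a barrier of 15.1 kcal/mol in electronic energy above the minimum at the reactant end of the path at B3LYP-D3(BJ)/def2-SVP in the gas phase. Right beside it stands a barrier of 25.9 kcal/mol in electronic energy above the minimum at the reactant end of the path at ωB97M-V/def2-TZVP//B3LYP-D3(BJ)/def2-SVP in the gas phase.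

Where does the transition state lie? The transition state lies at 48% of the stretch of the path in which the bonds change. And how far have the bond changes come there? Judged by how far the bond changes have come at the transition state, 51% on average (under 40% early, over 60% late), the transition state is central; the per cent of the stretch says where it lies on the way, which is another measure.

Do H8-C8 and H8-O5 change together or one after the other? Along the path H8-C8 and H8-O5 change together. At the top of the path, H8-C8 and H8-O5 are about equally far along at the transition state. Bond by bond, H8-O5 reaches half of its change at 47% of the stretch of the path in which the bonds change, and H8-C8 reaches half of its change at 47% of that stretch. That leaves the sulfur-sulfur link: S6-S7 reaches half of its change at 49% of that stretch. Along the path the bonds change in one stage.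

On the other side of the top, H8 and S6-S7 are the ones to look at again. At 98% of the stretch of the path in which the bonds change the electronic energy at B3LYP-D3(BJ)/def2-SVP in the gas phase is 5.4 kcal/mol above the minimum at the reactant end of the path, with H8-O5 at 0.99 Å (bond order 0.79), H8-C8 at 1.97 Å (0.07), S6-S7 at 2.86 Å (0.16). The step as a whole comes out with a 4.4 kcal/mol reaction energy in electronic energy between the minima at the two ends of the path at B3LYP-D3(BJ)/def2-SVP in the gas phase. A basis as small as def2-SVP describes oxidised sulfur poorly. On the same geometries the more reliable ωB97M-V/def2-TZVP gives this step a reaction energy of +15.2 kcal/mol.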